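Let us start with what sits on the board. One partner is `C/[N:6]=[N+:5](\C)[N-:2]c1c(F)c(F)c(F)c(F)c1F`, a chain of three nitrogens. N2 at one end carries the formal negative charge and the pentafluorophenyl ring, N5 in the middle carries the formal positive charge and a methyl group, and N6 at the other end carries a methyl group and is double-bonded to N5. The other partner is `[CH:7]#[C:9]Br`, where C9 bears the bromine, C7 bears a hydrogen, and a triple bond joins the two.

We have two ends on each partner, and they can be paired in two ways. On path 1, N6-C7 forms and N2-C9 forms, giving `C[N:6]1[CH:7]=[C:9](Br)[N:2](c2c(F)c(F)c(F)c(F)c2F)[N:5]1C`, with the bromine on the carbon next to the aryl-bearing nitrogen. On path 2, N6-C9 forms and N2-C7 forms, giving `C[N:6]1[C:9](Br)=[CH:7][N:2](c2c(F)c(F)c(F)c(F)c2F)[N:5]1C`, with the bromine on the carbon next to N6. In each path two bonds form, and the reacting atoms form a ring of five atoms at the transition state. Both drawn products also show N6-N5 as a single bond and C7-C9 as a double bond.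

What would one expect from the structures alone? The forecaster reasoned that the aryl ring would make N2 the bigger end of the chain and N6 the small one. It thought that the bromine would push the largest coefficient of the empty orbital onto C7. The lone pairs of the bromine should repel whichever nitrogen comes in at C9. Path 1 would press the aryl ring against the bromine in the forming ring. Path 2 would set N2 at the small carbon C7, the one with the larger coefficient. The forecaster reasoned that both nitrogen ends would be donors of comparable quality, and that repulsion would dominate the difference. The forecaster judged that path 2 would have the lower barrier, and it guessed a figure for the gap.

Barriers are counted from the separated molecules; unless something else is named they are given in electronic energy, in the gas phase, at ωB97M-V/def2-TZVP//B3LYP-D3(BJ)/def2-SVP. The blind forecast that path 2 would have the lower barrier holds: the barrier in electronic energy above the separated molecules at ωB97M-V/def2-TZVP//B3LYP-D3(BJ)/def2-SVP in the gas phase on path 1, 18.7 kcal/mol, is higher than that on path 2, 15.5 kcal/mol. On the size of the gap, the blind forecast of 2.5 kcal/mol for the gap by which path 2 would lie below the other, both barriers taken in electronic energy above the separated molecules at ωB97M-V/def2-TZVP//B3LYP-D3(BJ)/def2-SVP in the gas phase, came out 0.7 kcal/mol too small, which counts as a hit.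

We now have both saddle points on the board, with the common zero beneath them. The barrier in electronic energy above the separated molecules at ωB97M-V/def2-TZVP//B3LYP-D3(BJ)/def2-SVP in the gas phase of path 2 lies 3.2 kcal/mol below that of path 1, and path 2 is favoured over path 1, of the paths computed.

What lies beyond those saddle points? The reaction energy in electronic energy between the separate, relaxed molecules of the two sides at ωB97M-V/def2-TZVP//B3LYP-D3(BJ)/def2-SVP in the gas phase on path 1, -57.4 kcal/mol, is lower than that on path 2, -56.2 kcal/mol.

Next we look inside the two transition structures. By bond order is meant the Wiberg bond order in the IAO basis, by charge the IAO charge, at B3LYP-D3(BJ)/def2-SVP. Where on the path do they sit? The transition state is early in both paths. How evenly do the two forming bonds share the work? The synchronicity at the transition state of path 1, 0.69, is smaller than that at the transition state of path 2, 0.90. And which of the two has gone further on path 1? N6-C7 is further along than N2-C9 at the transition state of path 1. Three further measures now go on the board side by side. The two paths are about the same in the mean share of their change in bond order that the two forming bonds have made, the charge on N6 and the charge on N2, all at the transition state.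

The alkyne carbons are where we look next. They carry -0.19 e on C7 at the transition state of path 1 and -0.23 e on C9. Across the fork, the same two carbons carry -0.17 e on C9 at the transition state of path 2 and -0.22 e on C7.

One more pair of barriers belongs on the board. The barrier in electronic energy above the separated molecules at B3LYP-D3(BJ)/def2-SVP in the gas phase on path 1, 11.8 kcal/mol, is higher than that on path 2, 9.0 kcal/mol.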